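`COC(=O)[C@@]1(F)C[C@H:5]2[CH:3]=[CH:2][C@@H:1]1[C:4](=O)[O:8]2>>O=[C:4]=[O:8].COC(=O)[C@@]1(F)C[CH:5]=[CH:3][CH:2]=[CH:1]1`

`CC[C@]1(C(=O)OC)C[C@H:5]2[CH:3]=[CH:2][C@@H:1]1[C:4](=O)[O:8]2>>O=[C:4]=[O:8].CC[C@]1(C(=O)OC)C[CH:5]=[CH:3][CH:2]=[CH:1]1`

The pair shown is made of two reactions of a single class: each time, from left to right as drawn, a retro-Diels-Alder loss of carbon dioxide from the bicyclic adduct of a 2-pyrone and an alkene.

The fluoro member and the ethyl member share one bridged skeleton and one set of labelled atoms. The left-hand side of each reaction is a single bicyclic molecule with C1 and C5 as its bridgeheads. Three bridges join them: C2 and C3, drawn with a double bond between them; the carbonyl carbon C4 and the ring oxygen O8, with C4 bonded to C1 and O8 bonded to C5; and a saturated two-carbon bridge, made up of a quaternary carbon bonded to C1 and a methylene carbon bonded to C5. The quaternary carbon carries a methyl ester group in both members.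

The right-hand side of each reaction holds two molecules. One is carbon dioxide, which contains C4 and O8. The other is a six-membered carbocycle with two ring double bonds. The bonds C1-C4 and C5-O8 are gone. C1-C2, C3-C5 and O8-C4 rise to double bonds, and C2-C3 drops to a single bond.

The group that is changed is the remaining substituent on the quaternary carbon: fluorine in the fluoro member, an ethyl group in the ethyl member. It stands on no atom whose bonds change. On the left-hand side, its carbon is next to the bridgehead C1 and separated from C5 by the methylene carbon. On the right-hand side, the same carbon is a ring atom next to C1, the end of the diene, and the methylene carbon again separates it from C5.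

A difference of 1.0 kcal/mol or less is too close to call; above that, the lower reaction energy is the more negative or less positive one; a reaction energy is, for both members, the difference between the separate, relaxed molecules of the two sides, left-hand side subtracted from right-hand side; structures are not part of the comparison: reactants and products are the gas-phase ones in both media; only the medium changes; the reaction energies stay electronic and at B3LYP-D3(BJ)/def2-SVP.

Taken in the gas phase, the reaction energy is -3.9 kcal/mol in the fluoro member's case and -1.6 kcal/mol in the ethyl member's; the two differ by 2.3 kcal/mol, with the fluoro member the lower.

The reaction energies in a conductor-like polarizable continuum model of acetonitrile are -1.1 kcal/mol (the fluoro member) and 1.5 kcal/mol (the ethyl member), so that the fluoro member lies 2.6 kcal/mol lower.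

The ethyl member's reaction energy less the fluoro member's equals the energy of an exchange on paper, in which the ethyl member's reaction runs forwards and the fluoro member's backwards.

The shifts from the gas phase to the conductor-like model of acetonitrile are +2.8 kcal/mol (the fluoro member) and +3.1 kcal/mol (the ethyl member); the difference between the two changes by 0.3 kcal/mol, from +2.3 kcal/mol to +2.6 kcal/mol.

The count for this class covers 107 pairs built from 109 reactions: the median sizes are 3.6 kcal/mol for the shift of a reaction energy and 0.5 kcal/mol for the change of a difference; in eight pairs out of ten the change stays at 0.9 kcal/mol or less; ranking is possible in the gas phase for 50 pairs: in the conductor-like model of acetonitrile the ranking comes out the same in 41, opposite in none, too close to call in 9; this pair was itself counted for the class.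

Looking ahead to the next pair of this class, the difference in the gas phase is kept as the estimate in the conductor-like model of acetonitrile, with 0.9 kcal/mol either way covering eight cases out of ten; in 41 of the 50 ranked pairs the lower member stays the same; for a single reaction energy the median shift is 3.6 kcal/mol: at least twice a difference's 0.5 kcal/mol; what is measured is the change of medium, not the error of the continuum model.

In this pair the difference changes by 0.3 kcal/mol, within the rule's 0.9 kcal/mol; the fluoro member stays the lower member, in the gas phase and in the conductor-like model of acetonitrile.

How often such an estimate holds was counted on some computed cases of the class; for further cases it may hold less often.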